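`C[C:8](C#N)=[CH2:2].C[C:10](=[O:4])[O:3][OH:6]>>C[C@@:8]1(C#N)[CH2:2][O:6]1.C[C:10]([OH:4])=[O:3]`

`C[C:8](C)=[CH2:2].C[C:10](=[O:4])[O:3][OH:6]>>C[C:8]1(C)[CH2:2][O:6]1.C[C:10]([OH:4])=[O:3]`

Read from left to right, both reactions drawn here are of one class: each is an epoxidation of an alkene by a peracid (the Prilezhaev reaction).

Both reactions share the oxidant, peracetic acid, and the same changes of bonds. In this peracid C10 carries the doubly bonded O4 and the singly bonded O3, and O3 is joined to O6, which bears H6. Each alkene has a terminal methylene carbon, C2, doubly bonded to C8, and C8 carries a methyl group. Three bonds form: C2-O6 and C8-O6 attach O6 to the alkene carbons, and H6-O4 puts the hydrogen on the carbonyl oxygen of the peracid. Two bonds break, O6-O3 and O6-H6. C2-C8 drops to a single bond, O3-C10 rises to a double bond, and C10-O4 drops to a single bond. The one group that differs stands on C8: a cyano group in the cyano member, whose alkene is methacrylonitrile, and a further methyl group in the methyl member, whose alkene is isobutene. C8 is thus itself a reacting atom, one end of a bond that forms. Each reaction gives acetic acid and an epoxide, a three-membered ring of two carbons and one oxygen. The epoxide of the cyano member carries the methyl and cyano groups on one ring carbon; that of the methyl member carries two methyl groups there.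

No structure is optimised anew for either level: the geometries are those of B3LYP-D3(BJ)/def2-SVP; for either member a barrier is the height above the separated molecules; which barrier is the lower is said only for gaps over 1.0 kcal/mol; the barriers are told in electronic energy, in the gas phase.

The barriers at B3LYP-D3(BJ)/def2-SVP are 16.0 kcal/mol for the cyano member and 10.9 kcal/mol for the methyl member; between the two lies a gap of 5.1 kcal/mol, the methyl member being the lower.

At B3LYP-D3(BJ)/def2-TZVP the barrier is 17.9 kcal/mol for the cyano member and 12.0 kcal/mol for the methyl member; the methyl member's is the lower by 5.9 kcal/mol.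

Going from B3LYP-D3(BJ)/def2-SVP to B3LYP-D3(BJ)/def2-TZVP, the barrier of the cyano member moves by +1.9 kcal/mol, that of the methyl member by +1.1 kcal/mol; the gap, the methyl member's barrier less the cyano member's, goes from -5.1 kcal/mol to -5.9 kcal/mol: a move of 0.8 kcal/mol.

Across 551 counted pairs of 404 reactions in this class, a single barrier moves by a median of 1.8 kcal/mol, the gap of a pair by a median of 0.5 kcal/mol, signs left aside; eight of ten gaps keep within 1.0 kcal/mol; of the 390 pairs whose gap is called at B3LYP-D3(BJ)/def2-SVP, the order is kept at B3LYP-D3(BJ)/def2-TZVP by 355, turned round by none and too close to call for 35; this pair is among those counted.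

Turning to a further pair of the class, the gap at B3LYP-D3(BJ)/def2-SVP stands for the gap at B3LYP-D3(BJ)/def2-TZVP, give or take 1.0 kcal/mol in eight cases of ten; the barriers themselves move at least twice as far: 1.8 kcal/mol in the median against 0.5 kcal/mol; these numbers are on the change of level alone, not on how true either level is.

The gap of this pair moves by 0.8 kcal/mol, which lies within the 1.0 kcal/mol of eight in ten; the methyl member has the lower barrier at B3LYP-D3(BJ)/def2-SVP and at B3LYP-D3(BJ)/def2-TZVP alike: the order holds.

How often such an estimate holds was counted on some computed cases of the class; for further cases it may hold less often.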